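Which groups sit on or next to the reacting atoms of `C[N-:8][N+:2]#[C:1]C(F)(F)F.CN(C)[CH:5]=[CH2:6]>>CN(C)[C@H:5]1[C:1](C(F)(F)F)=[N:2][N:8](C)[CH2:6]1`? In `C[N-:8][N+:2]#[C:1]C(F)(F)F` a chain of three atoms runs from N8 through N2 to C1. N8 carries a methyl group and the formal negative charge, N2 carries the formal positive charge and has no substituent beyond its two chain neighbours, and C1 carries the trifluoromethyl group. In `CN(C)[CH:5]=[CH2:6]`, C5 carries a dimethylamino group and one hydrogen, and C6 is a methylene end with two hydrogens.

As drawn, from left to right, this step is a 1,3-dipolar cycloaddition of a nitrile imine to an alkene.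

Which atoms of one molecule meet which atoms of the other? The two ends of the chain meet the two carbons of the alkene. Two bonds form: C1-C5 and N8-C6. The carbon with the trifluoromethyl group is joined to the carbon with the dimethylamino group, and the nitrogen with the methyl group is joined to the methylene end.

What becomes of the multiple bonds? C5-C6 drops to a single bond. C1-N2 is drawn triple on the left and double on the right. The drawn product carries neither of the two formal charges.

What shape do the reacting atoms take at the saddle point? There C1, N2, N8, C6 and C5 form a ring of five atoms.

What is new in the product? `CN(C)[C@H:5]1[C:1](C(F)(F)F)=[N:2][N:8](C)[CH2:6]1` is a neutral five-membered ring, closed by the two new bonds. C5 now bears its hydrogen and dimethylamino group between C1 and C6, and it is drawn as a stereocentre of one configuration. N8 now bears C6 beside its methyl group and N2.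

The geometries come from B3LYP-D3(BJ)/def2-SVP; the barriers, electronic energies in the gas phase, count from the separated molecules. This step's barrier reads 2.2 kcal/mol at B3LYP-D3(BJ)/def2-SVP and 5.4 kcal/mol at B3LYP-D3(BJ)/def2-TZVP, a move by +3.2 kcal/mol. The class's own record, 173 steps computed alike: a median move of +2.6 kcal/mol, eight of ten from +2.1 kcal/mol to +3.9 kcal/mol: this step lies inside that span. A next step of this class computed alike: its barrier at B3LYP-D3(BJ)/def2-SVP plus the class's median, give or take 1.3 kcal/mol, is what to expect at B3LYP-D3(BJ)/def2-TZVP: it held in eight of ten or more of these steps. Tried on this step: 4.8 kcal/mol expected, 5.4 kcal/mol found at B3LYP-D3(BJ)/def2-TZVP: off by 0.6 kcal/mol, inside the allowance.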